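Start with the ring in which the bonds change: at the transition state of `C[C:2](=[CH2:7])[C:5](F)=[CH2:8].Clc1cccc(C[CH:3]=[O:4])c1>>C[C:2]1=[C:5](F)[CH2:8][O:4][C@H:3](Cc2cccc(Cl)c2)[CH2:7]1`, the reacting atoms form a ring of six, C2, C5, C8, O4, C3 and C7, and the shape is endo. The step drawn here, read from left to right, is a hetero-Diels-Alder reaction of a diene with a heterodienophile.

What can you read off the drawing? On the left, C2 carries the methyl group and a double bond to the methylene end C7, while C5 carries the fluorine and a double bond to the methylene end C8. A single bond joins C2 and C5. C3 is the aldehyde carbon, double-bonded to O4, and a methylene group links it to the chlorinated benzene ring.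

Which bonds are new? C7-C3 forms and C8-O4 forms. And the old ones? C2-C5 rises to a double bond, while C7-C2, C5-C8 and C3-O4 each drop to a single bond.

You now have two questions to carry along. How high is the saddle point, and how far does that number differ from level to level? The saddle point and the minima on both sides were optimised at B3LYP-D3(BJ)/def2-SVP, and each other level you meet is a single point on those structures.

What follows is electronic energy at B3LYP-D3(BJ)/def2-SVP in the gas phase, with each barrier counted from the separated molecules, wherever nothing else is named. In the calculation, the step has a barrier of 20.7 kcal/mol in electronic energy above the separated molecules at B3LYP-D3(BJ)/def2-SVP in the gas phase. For the whole step, you get a -28.3 kcal/mol reaction energy in electronic energy between the separate, relaxed molecules of the two sides at B3LYP-D3(BJ)/def2-SVP in the gas phase.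

Now change the basis set. What does B3LYP-D3(BJ)/6-31G(d) give? This single point yields a barrier of 19.9 kcal/mol in electronic energy above the separated molecules at B3LYP-D3(BJ)/6-31G(d)//B3LYP-D3(BJ)/def2-SVP in the gas phase. The step as a whole comes out at a -28.0 kcal/mol reaction energy in electronic energy between the separate, relaxed molecules of the two sides at B3LYP-D3(BJ)/6-31G(d)//B3LYP-D3(BJ)/def2-SVP in the gas phase. Going from B3LYP-D3(BJ)/def2-SVP to B3LYP-D3(BJ)/6-31G(d)//B3LYP-D3(BJ)/def2-SVP, in electronic energy in the gas phase, moves the barrier, counted from the separated molecules, by 0.8 kcal/mol: the two values count as about the same.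

And B3LYP-D3(BJ)/def2-TZVP, the remaining basis set? Here the computed step has a barrier of 25.0 kcal/mol in electronic energy above the separated molecules at B3LYP-D3(BJ)/def2-TZVP//B3LYP-D3(BJ)/def2-SVP in the gas phase. From end to end, you read a -20.8 kcal/mol reaction energy in electronic energy between the separate, relaxed molecules of the two sides at B3LYP-D3(BJ)/def2-TZVP//B3LYP-D3(BJ)/def2-SVP in the gas phase. Going from B3LYP-D3(BJ)/def2-SVP to B3LYP-D3(BJ)/def2-TZVP//B3LYP-D3(BJ)/def2-SVP, in electronic energy in the gas phase, raises the barrier, counted from the separated molecules, by 4.3 kcal/mol. Outside that comparison, ωB97M-V/def2-TZVP, which benchmarks usually find more accurate, gives this step a barrier of 27.0 kcal/mol and a reaction energy of -28.0 kcal/mol on the same geometries.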